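Good morning, everyone; put this reaction on the board: `C[C:4](=[O:9])[C:10](c1ccccn1)=[C:5]=[O:3].CO[C:8]#[CH:6]>>CO[c:8]1[c:5](=[O:3])[c:10](-c2ccccn2)[c:4](C)[o:9][cH:6]1`. Look at the left-hand molecule to begin with. C4 carries a methyl group and is double-bonded to O9. C10, its neighbour, carries a pyridine ring and starts the chain C10, C5, O3, with double bonds on both sides of C5. What about the right-hand molecule? C8 and C6 are joined by a triple bond; C8 carries a methoxy group, and C6 carries one hydrogen. Which bonds must form? Read the labels in the product: O9-C6 forms, and C5-C8 forms. O9-C4 drops to a single bond, C10-C5 drops to a single bond, C8-C6 drops to a double bond, and C4-C10 rises to a double bond. The new ring in the product has six atoms, one of them oxygen.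

As drawn, from left to right, this step is a [4+2] cycloaddition of an alpha-oxoketene with an alkyne to a 4H-pyran-4-one.

What is still open? How high is the pass between these molecules, does that height depend on the method, and does a surrounding medium move it? Before any number, you need the convention: energies are given in electronic energy at ωB97M-V/def2-TZVP//B3LYP-D3(BJ)/def2-SVP in the gas phase, unless something else is named, and a barrier is counted from the separated molecules.

So how high is the pass? The climb to the saddle point comes out as a barrier in electronic energy above the separated molecules at ωB97M-V/def2-TZVP//B3LYP-D3(BJ)/def2-SVP in the gas phase that comes to 28.4 kcal/mol.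

Is that the one number for this saddle point? Keep the geometries and change the method. The barrier in electronic energy above the separated molecules in the gas phase, always with the saddle point and the minima on both sides as optimised at B3LYP-D3(BJ)/def2-SVP, comes to 21.9 kcal/mol at B3LYP-D3(BJ)/def2-SVP, 21.2 kcal/mol at PBE0-D3(BJ)/def2-SVP, 30.3 kcal/mol at ωB97X-D/def2-TZVP and 28.4 kcal/mol at ωB97M-V/def2-TZVP.

Two comparisons with the geometry's own method come next. In the first, going from B3LYP-D3(BJ)/def2-SVP to PBE0-D3(BJ)/def2-SVP//B3LYP-D3(BJ)/def2-SVP, in electronic energy in the gas phase, moves the barrier, counted from the separated molecules, by 0.7 kcal/mol, which counts as about the same. In the second, going from B3LYP-D3(BJ)/def2-SVP to ωB97X-D/def2-TZVP//B3LYP-D3(BJ)/def2-SVP, in electronic energy in the gas phase, raises the barrier, counted from the separated molecules, by 8.4 kcal/mol.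

Now surround the molecules with a continuum, in four variants. In the first variant, going from the gas phase to a conductor-like polarizable continuum model of acetonitrile at B3LYP-D3(BJ)/def2-SVP, in electronic energy, raises the barrier, counted from the separated molecules, by 2.0 kcal/mol. In the second, going from the gas phase to the SMD (solvation model based on density) continuum model of acetonitrile at B3LYP-D3(BJ)/def2-SVP, in electronic energy, raises the barrier, counted from the separated molecules, by 1.6 kcal/mol. In the third, going from the gas phase to a conductor-like polarizable continuum model of toluene at B3LYP-D3(BJ)/def2-SVP, in electronic energy, raises the barrier, counted from the separated molecules, by 1.1 kcal/mol. In the fourth, going from the gas phase to the SMD (solvation model based on density) continuum model of toluene at B3LYP-D3(BJ)/def2-SVP, in electronic energy, moves the barrier, counted from the separated molecules, by 0.7 kcal/mol, which counts as about the same.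

Where does the step lead? The step shows a -62.4 kcal/mol reaction energy in electronic energy between the minima at the two ends of the path at B3LYP-D3(BJ)/def2-SVP in the gas phase. The path has a -57.3 kcal/mol reaction energy in electronic energy between the minima at the two ends of the path at ωB97M-V/def2-TZVP//B3LYP-D3(BJ)/def2-SVP in the gas phase.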